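`FC(F)[CH2:4][OH:7].c1cncc(C[CH:3]=[O:5])c1`

Let us start from what is drawn on the board. C4 carries H4 and the hydroxyl oxygen O7, which holds H7, and its neighbour is a carbon bearing two fluorines. C3 is an aldehyde carbon, doubly bonded to O5, and its neighbour is a methylene group joined to a pyridine ring. Written out, the whole step is `FC(F)[CH2:4][OH:7].c1cncc(C[CH:3]=[O:5])c1>>FC(F)[CH:4]=[O:7].c1cncc(C[CH2:3][OH:5])c1`. As drawn, from left to right, this step is an uncatalysed transfer of two hydrogens from an alcohol to a carbonyl group. Reading the labels across the arrow, H4 leaves C4 and ends on C3, while H7 leaves O7 and ends on O5. So H4-C3 and H7-O5 form, and H4-C4 and O7-H7 break. C4-O7 rises to a double bond and C3-O5 drops to a single bond.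

We have one saddle point to talk about, and we ask how high it lies. Which number do we mean by that height as we move from one kind of energy to another? What happens to it when we keep the geometries and exchange the level? And where does the step end?

For the numbers ahead, unless the sentence names something else, read every energy as electronic energy at ωB97M-V/def2-TZVP on geometries from B3LYP-D3(BJ)/def2-SVP in the gas phase and every barrier as measured from the separated molecules. Our starting value for this saddle point is a barrier of 31.4 kcal/mol at ωB97M-V/def2-TZVP//B3LYP-D3(BJ)/def2-SVP in the gas phase, in electronic energy, above the separated molecules.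

Zero-point energy is the vibrational energy that a molecule retains in its lowest vibrational state. With that term in place, we reach a barrier of 28.7 kcal/mol at ωB97M-V/def2-TZVP//B3LYP-D3(BJ)/def2-SVP in the gas phase, in electronic energy with zero-point energy, above the separated molecules. Enthalpy is the next kind, and here we write down a barrier of 28.0 kcal/mol at ωB97M-V/def2-TZVP//B3LYP-D3(BJ)/def2-SVP in the gas phase, in enthalpy, above the separated molecules. Free energy comes after that, as a barrier of 41.1 kcal/mol at ωB97M-V/def2-TZVP//B3LYP-D3(BJ)/def2-SVP in the gas phase, in free energy (harmonic, 1 atm), above the separated molecules. The low modes are the next thing to treat, and their treatment brings a barrier of 42.4 kcal/mol at ωB97M-V/def2-TZVP//B3LYP-D3(BJ)/def2-SVP in the gas phase, in free energy (low modes after Grimme, 1 atm), above the separated molecules. The standard state remains. In the harmonic treatment, we have a barrier of 39.3 kcal/mol at ωB97M-V/def2-TZVP//B3LYP-D3(BJ)/def2-SVP in the gas phase, in free energy (harmonic, 1 M), above the separated molecules. With the low modes treated, the figure is a barrier of 40.5 kcal/mol at ωB97M-V/def2-TZVP//B3LYP-D3(BJ)/def2-SVP in the gas phase, in free energy (low modes after Grimme, 1 M), above the separated molecules.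

Now we freeze the structures and vary the method alone. Keeping the structures of the saddle point and of the minima on both sides as B3LYP-D3(BJ)/def2-SVP gave them, the barrier in electronic energy above the separated molecules in the gas phase is 21.9 kcal/mol at B3LYP-D3(BJ)/def2-SVP, 25.1 kcal/mol at B3LYP-D3(BJ)/6-31G(d), 30.9 kcal/mol at M06-2X/6-311+G(d,p), 30.3 kcal/mol at ωB97X-D/6-311+G(d,p) and 31.4 kcal/mol at ωB97M-V/def2-TZVP. Each of these can be set against the level that supplied the geometries, and we take them one at a time. To begin, with B3LYP-D3(BJ)/def2-SVP as the reference, B3LYP-D3(BJ)/6-31G(d)//B3LYP-D3(BJ)/def2-SVP gives a barrier, counted from the separated molecules, that is 3.2 kcal/mol higher, in electronic energy in the gas phase. Next, with B3LYP-D3(BJ)/def2-SVP as the reference, M06-2X/6-311+G(d,p)//B3LYP-D3(BJ)/def2-SVP gives a barrier, counted from the separated molecules, that is 9.0 kcal/mol higher, in electronic energy in the gas phase. And with B3LYP-D3(BJ)/def2-SVP as the reference, ωB97X-D/6-311+G(d,p)//B3LYP-D3(BJ)/def2-SVP gives a barrier, counted from the separated molecules, that is 8.4 kcal/mol higher, in electronic energy in the gas phase.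

Where does the step lead? The step carries a reaction energy of 6.1 kcal/mol at ωB97M-V/def2-TZVP//B3LYP-D3(BJ)/def2-SVP in the gas phase, in electronic energy, between the minima at the two ends of the path. The calculation also has a reaction energy of 4.9 kcal/mol at B3LYP-D3(BJ)/def2-SVP in the gas phase, in electronic energy, between the minima at the two ends of the path.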